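`CC(=O)N(C)[CH:5]=[CH2:9].C[C:10](=[O:7])[O:8][OH:1]>>CC(=O)N(C)[C@@H:5]1[CH2:9][O:1]1.C[C:10]([OH:7])=[O:8]`

`CC(C)(C)[CH:5]=[CH2:9].C[C:10](=[O:7])[O:8][OH:1]>>CC(C)(C)[C@@H:5]1[CH2:9][O:1]1.C[C:10]([OH:7])=[O:8]`

Read from left to right, both reactions drawn here are of one class: each is an epoxidation of an alkene by a peracid (the Prilezhaev reaction).

What stays the same in both reactions is the oxidant and the set of bonds that change. The peracid is an acetyl unit whose carbon C10 carries the carbonyl oxygen O7 and the peroxy oxygen O8; O8 is bonded to O1, and O1 bears the hydrogen H1. Its partner is in each case a terminal alkene with the double bond C9-C5, in which C9 is a methylene end. C9-O1 and C5-O1 form, and O1 comes to bridge the two alkene carbons. O1-O8 and O1-H1 break, and H1-O7 forms. C9-C5 drops to a single bond, C10-O7 drops to a single bond, and O8-C10 rises to a double bond.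

The one group that is changed sits on C5, an atom on which a new bond forms. In the acetyl(methyl)amino member, C5 is bonded to a nitrogen that also bears a methyl group and an acetyl group. In the tert-butyl member, C5 is bonded to a quaternary carbon bearing three methyl groups. Each member yields acetic acid, in which the former H1 stands on O7. The other product is an epoxide, a three-membered ring of two carbons and one oxygen, with the changed group on one ring carbon.

Both members' barriers are counted from the separated molecules; the numbers compared are barriers at B3LYP-D3(BJ)/def2-SVP in the gas phase; both kinds of energy rest on the geometries computed at B3LYP-D3(BJ)/def2-SVP, and the harmonic frequencies are computed there too; a gap is called only where it is larger than 1.0 kcal/mol; the zero-point-corrected energy is the electronic energy plus the zero-point energy of the harmonic vibrations. In electronic energy one finds a barrier of 7.8 kcal/mol for the acetyl(methyl)amino member and of 10.8 kcal/mol for the tert-butyl member: the acetyl(methyl)amino member has the lower one, by 3.0 kcal/mol. In the zero-point-corrected energy the barrier is 8.1 kcal/mol for the acetyl(methyl)amino member and 10.9 kcal/mol for the tert-butyl member: the two lie 2.8 kcal/mol apart, and the acetyl(methyl)amino member has the lower barrier. The acetyl(methyl)amino member's barrier moves by +0.3 kcal/mol from electronic energy to the zero-point-corrected energy, the tert-butyl member's by +0.1 kcal/mol; the gap, the tert-butyl member's barrier less the acetyl(methyl)amino member's, goes from +3.0 kcal/mol to +2.8 kcal/mol: a move of 0.2 kcal/mol. With 551 pairs of 404 reactions of this class counted, a barrier's move has a median size of 0.2 kcal/mol, a gap's move one of 0.1 kcal/mol, and eight of ten gaps move by no more than 0.3 kcal/mol; counted over the 390 pairs whose gap is called in electronic energy: the same order in the zero-point-corrected energy in 380, the other order in none, too close to call in 10; this pair is among those counted. If a further pair of this class is in question, the gap in electronic energy stands for the gap in the zero-point-corrected energy, give or take 0.3 kcal/mol in eight cases of ten; against a gap's 0.1 kcal/mol, a barrier's own median move is 0.2 kcal/mol: twice as much or more; what is counted is how the change of the kind of energy carries through a pair, not the error of the harmonic treatment. Here the gap moves by 0.2 kcal/mol and so lies within the 0.3 kcal/mol that eight of ten keep; the acetyl(methyl)amino member has the lower barrier in electronic energy and in the zero-point-corrected energy alike: the order holds.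

How often such an estimate holds was counted on some computed cases of the class; for further cases it may hold less often.

B3LYP-D3(BJ)/def2-SVP puts the electronic barriers too low. On the same geometries ωB97M-V/def2-TZVP gives electronic barriers of 20.6 kcal/mol for the acetyl(methyl)amino member and 22.8 kcal/mol for the tert-butyl member, though it may overshoot there.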